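`CC[N+:5](=[CH2:1])[O-:2].N#CC[CH:7]=[CH2:3]>>CC[N:5]1[CH2:1][CH2:3][C@@H:7](CC#N)[O:2]1`

`COC(=O)C[N+:5](=[CH2:1])[O-:2].N#CC[CH:7]=[CH2:3]>>COC(=O)C[N:5]1[CH2:1][CH2:3][C@@H:7](CC#N)[O:2]1`

As drawn, from left to right, either reaction is a 1,3-dipolar cycloaddition of a nitrone to an alkene.

The one change between the two structures is the group on N5: the ethyl member has an ethyl group there, and the (methoxycarbonyl)methyl member has a (methoxycarbonyl)methyl group, in which a methylene carbon joins N5 to a methyl ester. Each nitrone has a methylene end, C1, double-bonded to N5, which carries a formal plus charge; O2, also bonded to N5, carries a formal minus charge. The partner in both reactions is one alkene: C3 is its terminal methylene carbon, and C7 bears a cyanomethyl group. In both reactions two bonds form, C1-C3 and O2-C7. C1-N5 drops to a single bond, and C3-C7 drops to a single bond. The changed group sits on N5, an atom at the end of neither new bond, directly next to C1 and O2, which are the nitrone's ends of those bonds. Each product is a neutral, saturated five-membered ring, an isoxazolidine, running N5, C1, C3, C7, O2 and back to N5, with the cyanomethyl group on C7 and the ethyl or (methoxycarbonyl)methyl group on N5.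

The barriers are given in electronic energy, in the gas phase; two barriers that lie 1.0 kcal/mol or less apart count as too close to call; both levels use one set of geometries, optimised at B3LYP-D3(BJ)/def2-SVP; the zero of both barriers is the separated molecules. The members are compared by their endo transition states, and the exo ones are left out.

For the ethyl member the barrier at B3LYP-D3(BJ)/def2-SVP is 5.7 kcal/mol, for the (methoxycarbonyl)methyl member it is 2.3 kcal/mol: the (methoxycarbonyl)methyl member has the lower barrier, by 3.4 kcal/mol.

At ωB97M-V/def2-TZVP one finds a barrier of 11.4 kcal/mol for the ethyl member and of 9.0 kcal/mol for the (methoxycarbonyl)methyl member; the gap is 2.4 kcal/mol, and the lower barrier is the (methoxycarbonyl)methyl member's.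

The barriers move by +5.7 kcal/mol for the ethyl member and by +6.7 kcal/mol for the (methoxycarbonyl)methyl member between B3LYP-D3(BJ)/def2-SVP and ωB97M-V/def2-TZVP; taken as the (methoxycarbonyl)methyl member's barrier less the ethyl member's, the gap is -3.4 kcal/mol at B3LYP-D3(BJ)/def2-SVP and -2.4 kcal/mol at ωB97M-V/def2-TZVP, a move of 1.0 kcal/mol.

Taking the counted pairs of the class together, 203 pairs of 275 reactions, the median size of a barrier's move is 5.3 kcal/mol, that of a gap's move 0.6 kcal/mol; 1.1 kcal/mol or less is the move of eight gaps in ten; where the gap is called at B3LYP-D3(BJ)/def2-SVP, in 133 pairs, the order holds at ωB97M-V/def2-TZVP in 106, turns in none and is too close to call in 27; the count takes in this pair too.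

For a further pair of this class, what the gap is at B3LYP-D3(BJ)/def2-SVP serves as the estimate at ωB97M-V/def2-TZVP, and eight of ten stay within 1.1 kcal/mol of that; against a gap's 0.6 kcal/mol, a barrier's own median move is 5.3 kcal/mol: twice as much or more; how true either level is lies outside these numbers.

This pair's gap moves by 1.0 kcal/mol, within the allowance of 1.1 kcal/mol; and the order stands: the lower barrier is the (methoxycarbonyl)methyl member's at B3LYP-D3(BJ)/def2-SVP and at ωB97M-V/def2-TZVP.

How often such an estimate holds was counted on some computed cases of the class; for further cases it may hold less often.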